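The question is how high the barrier of the step `C[C:3](C)=[N+:5]=[N-:8].COC(C[C:6]#[CH:4])OC>>COC(C[C:6]1=[CH:4][N:8]=[N:5][C:3]1(C)C)OC` stands, how long the two forming bonds are at the transition state, and what that transition state looks like.

The forecaster could see the structures, the bonds that change, the level, the medium and the question; it could see no number of the calculation. As drawn, from left to right, this step is a 1,3-dipolar cycloaddition of a diazo compound to an alkyne. Partner A is `C[C:3](C)=[N+:5]=[N-:8]`, which bears C3, N5 and N8, and partner B is `[CH:4]#[C:6]CC(OC)OC`, which bears C4 and C6. C3 bears two methyl groups, C4 bears one hydrogen, and C6 bears a methylene group joined to a carbon with two methoxy groups. Two bonds form, C3-C6 and N8-C4, and a ring of five atoms closes from C3, N5, N8, C4 and C6. In the drawn product C3-N5 drops to a single bond, while C6-C4 and N5-N8 stand as double bonds.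

The forecaster reasoned that the two methyl groups on C3 would raise the energy of the dipole's highest occupied orbital and make C3 the nucleophilic end. It expected C3-C6 to be the more advanced of the two forming bonds, with N8-C4 lagging behind. The forecaster judged the alkyne unactivated, since the methoxy-bearing end of its chain would be too remote to help. The chain should act mainly by getting in the way of C3, which should stretch C3-C6 a little and should raise the barrier somewhat. C4 should stay open to N8, but that bond would still be long. An orbital gap of moderate size should leave the transition state neither very early nor very late, and the forecaster concluded that the geometry would be central.

Now to the numbers: what follows is electronic energy at ωB97M-V/def2-TZVP on geometries from B3LYP-D3(BJ)/def2-SVP in the gas phase, with each barrier counted from the complex of the two partners, wherever nothing else is named. The calculation gives a barrier of 17.7 kcal/mol above the complex of the two partners, in electronic energy at ωB97M-V/def2-TZVP//B3LYP-D3(BJ)/def2-SVP in the gas phase. The blind forecast of 16.0 kcal/mol for the barrier in electronic energy above the complex of the two partners at ωB97M-V/def2-TZVP//B3LYP-D3(BJ)/def2-SVP in the gas phase came out 1.7 kcal/mol too low, which counts as a hit. Across the step as a whole comes a -56.5 kcal/mol reaction energy between the minima at the two ends of the path, in electronic energy at ωB97M-V/def2-TZVP//B3LYP-D3(BJ)/def2-SVP in the gas phase. The path runs in one stage.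

The geometry of the saddle point answers the part on distances. The optimised structure has a C3-C6 distance of 2.32 Å at the transition state. The forecast of 2.25 Å for C3-C6 came out 0.07 Å too short, which counts as a hit. The other new bond comes to an N8-C4 distance of 2.29 Å. The forecast of 2.45 Å for N8-C4 came out 0.16 Å too long. The product end of the path has a C3-C6 distance of 1.51 Å at the product end of the path and an N8-C4 distance of 1.43 Å.

As for the frontier orbitals, the gap from the HOMO of partner A to the LUMO of partner B at B3LYP-D3(BJ)/def2-SVP, 6.5 eV, is larger than the gap from the HOMO of partner B to the LUMO of partner A at B3LYP-D3(BJ)/def2-SVP, 6.2 eV.

What remains is how far the bonds have come. By bond order is meant the Wiberg bond order in the IAO basis, by charge the IAO charge, at B3LYP-D3(BJ)/def2-SVP. On charge, partner A has given up 0.11 e of charge at the transition state, and partner B has taken up 0.11 e of charge at the transition state. For the bonds present from the start, the computed structure shows C3-N5 with a bond order of 1.29 at the transition state, C6-C4 with a bond order of 2.57 and N5-N8 with a bond order of 2.27. For the new bonds, C3-C6 stands at 27% of its change in bond order, and N8-C4 stands at 24% of its change in bond order. On average the two forming bonds stand at 25% of their change in bond order. The blind forecast that the transition state would be central does not hold: this is an early transition state.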